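Two bonds have to form and one has to break in `Oc1ccc(-c2nn(-c3ccc(O)cc3)cc2[CH:4]=[O:10])cc1.C/[CH:2]=[CH:7]/[N:9]1CCC[C@@H]1[C:1](=O)[OH:8]>>C[C@H:2]([C@@H:4](c1cn(-c2ccc(O)cc2)nc1-c1ccc(O)cc1)[OH:10])/[CH:7]=[N+:9]1\CCC[C@@H]1[C:1](=O)[O-:8]`: C4-C2 and O10-H8 are new, and H8-O8 is lost. Read left to right, it is an addition of a proline enamine to an aldehyde. OrbMol v2, a neural network potential, gave the structures and energies.

In the substrate, C4 is the aldehyde carbon and carries O10. In the propanal proline enamine, C2 is the carbon bearing the methyl group, C7 joins it to N9, and H8 is the acid hydrogen on O8. The drawn structures show three further changes: C7-C2 drops to a single bond, N9-C7 rises to a double bond, and O10-C4 drops to a single bond. In the product, the former H8 is bonded to O10, N9 carries a positive charge and O8 a negative one.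

How high is the barrier to this change? And how far does the number quoted for one and the same saddle point depend on the kind of energy?

For what follows, the measure is electronic energy in the gas phase, the zero the separated molecules, where nothing else is named. On this footing, the calculation finds a barrier of 3.1 kcal/mol in electronic energy above the separated molecules. Only one starting conformer was followed. A class correction from DFT has the saddle point lowered by three tenths of a kcal/mol.

The next kind of energy on hand is free energy. The treatment of low modes after Grimme gives each vibration an entropy between that of a harmonic oscillator and that of a free rotor, nearer the rotor the softer the vibration, while zero-point energy and enthalpy stay harmonic. With this treatment, the same saddle point has a barrier of 18.6 kcal/mol in free energy (Grimme, 1 atm) above the separated molecules. Put as a shift, free energy (Grimme, 1 atm) in place of electronic energy raises the barrier, counted from the separated molecules, by 15.5 kcal/mol.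

The standard state is the remaining choice. Under the other standard state, the step has a barrier of 16.7 kcal/mol in free energy (Grimme, 1 M) above the separated molecules. Put the same way, free energy (Grimme, 1 M) in place of electronic energy raises the barrier, counted from the separated molecules, by 13.6 kcal/mol.

The step has a 2.0 kcal/mol reaction energy in electronic energy between the minima at the two ends of the path. The potential learned from ωB97M-V/def2-TZVPD.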